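Bonds to account for in `Fc1cccc([S@@:9]([CH2:1][CH:4]=[CH2:8])=[O:6])c1>>Fc1cccc([S:9][O:6][CH2:8][CH:4]=[CH2:1])c1`: C8-O6 has to form and C1-S9 has to break. As drawn, from left to right, this step is a [2,3]-sigmatropic rearrangement of an allylic sulfoxide or selenoxide (the Mislow-Evans type).

Left side first. This is an allyl aryl sulfoxide. S9 carries three groups: O6, the methylene carbon C1 and the aryl ring, and the drawing gives the sulfur a defined configuration. The right side is a sulfenate ester. There S9 has two neighbours, the aryl ring and O6, and carries no stereo mark. O6 also has two neighbours, S9 and C8.

Now walk along the three-carbon chain. On the left, C1 is a methylene bound to S9 and C4, C4 is a methine, and C8 is the terminal methylene, double-bonded to C4. On the right the two ends have swapped roles: C8 is the methylene bound to O6, and C1 is the terminal methylene. So the chain hangs from S9 through C1 on one side and from O6 through C8 on the other.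

Bookkeeping for the rest: C4-C1 rises to a double bond, C8-C4 drops to a single bond, and S9-O6 drops to a single bond. One bond forms, one breaks, and the other three stay in place and change order. At the saddle point the reacting atoms S9, O6, C8, C4 and C1 form a ring of five atoms.

What sits on those atoms as drawn: C1 and C8 carry two hydrogens each and C4 carries one, so the chain bears nothing but hydrogen, with no alkyl group on any of its three carbons. O6 carries no further group on the left. The only substituent in the step is at sulfur: a benzene ring bound through carbon to S9, with a fluorine on the ring, meta to that carbon. The fluorine sits on a ring carbon and on none of the reacting atoms, and no ring bond changes between the two sides as drawn.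

What I want from the path: how far C8-O6 and C1-S9 have come at the saddle point.

A bond's progress is the share made of its change in Wiberg bond order from end to end of the path; the energies, electronic, in the gas phase, at B3LYP-D3(BJ)/def2-SVP, count from the minimum at the reactant end of the path. The step has a barrier of 11.3 kcal/mol and a reaction energy of -10.0 kcal/mol. At the saddle point C8-O6 measures 2.12 Å (bond order 0.33) and C1-S9 measures 2.48 Å (bond order 0.33). At the saddle point the two forming and breaking bonds have come 46% of their way on the mean; its class, 96 steps computed alike, has a median of 45%, with eight of ten from 39% to 49%: this step lies inside that span. Of these steps the half with a reaction energy of -10.2 kcal/mol or under has its saddle points at a median of 43%, the other half at 47%: in this class the bonds have come less far at the saddle points of the more downhill steps; this step is of the less downhill half. Three classes, computed alike and ordered by their median reaction energies, each with that median and, behind it, the median of how far the bonds have come at its saddle points: 180 steps of the kind a hydride shift from boron to carbon in the Lewis adduct of a borane and a carbonyl compound: -37.6 kcal/mol, 11%; this step's own class, 96 steps: -10.2 kcal/mol, 45%; 494 steps of the kind a retro-hetero-Diels-Alder loss of carbon dioxide from a 3,6-dihydro-2-pyranone to a diene: -0.4 kcal/mol, 53%. On a next step of this step's class allow for 6 points to either side of the class's median: eight of ten or more of its steps lie within that; less far the more downhill that next step is. Oxidised sulfur needs a larger basis than def2-SVP. On the same geometries the more reliable ωB97M-V/def2-TZVP gives this step a barrier of 23.5 kcal/mol and a reaction energy of -0.1 kcal/mol. At ωB97M-V/def2-TZVP the median reaction energy for this step's class would be about -1 kcal/mol in place of -10.2 kcal/mol. In solution an allylic sulfoxide is as a rule more stable than its sulfenate, so that rearrangement usually runs slightly uphill.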